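The bonds to be made and broken come straight off the drawing: `COC[C:8]#[N+:6][N-:2][CH:5]=[CH2:1]>>COC[C:8]1=[N:6][N:2]=[CH:5][CH2:1]1`. As drawn, from left to right, this step is a 1,5-electrocyclisation of an N-vinyl nitrile imine. The one new bond is C8-C1, which joins C8 to the methylene end of the vinyl group. No bond is lost outright. C5-C1 drops to a single bond and N2-C5 rises to a double bond, while C8-N6 is triple on the left and double on the right. The left side is an open chain with a formal plus charge on N6 and a formal minus charge on N2. The right side is a neutral five-membered ring with two nitrogens side by side. The vinyl group on N2 supplies C5 and C1 to that ring, and C8, N6 and N2 supply the rest. At one end of the new bond, C8 carries a methoxymethyl group and no hydrogen. At the other end, C1 carries two hydrogens. Both reaction energies are differences between the reactant and the product, each at its lowest located minimum, product side less reactant side; throughout this class one molecule becomes another; the geometries, the harmonic frequencies and the energies all come from one level, B3LYP-D3(BJ)/def2-SVP in the gas phase. In electronic energy the reaction energy is -37.5 kcal/mol, with zero-point energy -36.3 kcal/mol: this step's correction comes to +1.2 kcal/mol. The correction is a change in zero-point energy, the energy that every vibration keeps even at absolute zero: as many molecules leave as entered, and what changes is how stiff the vibrations are. Class aside, over 14,077 computed steps in which one molecule becomes another, none larger than 26 non-hydrogen atoms, around a median of 0.0 kcal/mol, four in five of the corrections lie from -0.9 kcal/mol to +1.8 kcal/mol; a step of an unknown class can go by its electronic reaction energy alone, give or take 1.8 kcal/mol. Narrowed to this class (133 counted steps) the median correction is +1.5 kcal/mol and four in five fall between +1.2 kcal/mol and +1.7 kcal/mol; this step lies at the lower end of that range. The class's rule gives a further step's reaction energy with zero-point energy as its electronic reaction energy plus 1.5 kcal/mol, give or take 0.3 kcal/mol, that range's farthest reach from its median; both margins are on the correction between the two kinds of energy, neither on the level's own error. On this step the coarser rule adds nothing: -37.5 kcal/mol against -36.3 kcal/mol computed, 1.2 kcal/mol apart, inside the coarser rule's margin of 1.8 kcal/mol. With the class known, -37.5 kcal/mol plus 1.5 kcal/mol comes to -36.0 kcal/mol, which leaves 0.3 kcal/mol to the computed -36.3 kcal/mol, inside the class's margin of 0.3 kcal/mol; of the two the class's rule lands nearer. On the same geometries the more reliable ωB97M-V/def2-TZVP gives this step an electronic reaction energy of -49.3 kcal/mol.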